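Let us start at the board with what sits on the reacting atoms in `C=C[C:9](C(=O)OC)=[N+:5]=[N-:6].c1coc([C:7]#[CH:8])n1>>C=C[C@:9]1(C(=O)OC)[N:5]=[N:6][C:7](c2ncco2)=[CH:8]1`. The diazo carbon C9 carries a vinyl group and a methyl ester group. On the alkyne, C7 carries an oxazole ring, bonded through the ring carbon between oxygen and nitrogen, and C8 carries a hydrogen.

As drawn, from left to right, this step is a 1,3-dipolar cycloaddition of a diazo compound to an alkyne.

We can mark the new bonds on the drawing: C9-C8 forms and N6-C7 forms. C9-N5 drops to a single bond. The product is a ring of five atoms, and C9 ends up bearing the vinyl group, the ester group, N5 and C8.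

Now, how hard should this be? The forecaster reasoned that the two groups on C9 would spread out its negative charge and stabilise the dipole. The forecaster argued that this stabilisation would raise the barrier, since the reacting carbon should be less nucleophilic. The forecaster judged that neither partner would be strongly activated. The forecaster concluded that the barrier would be that of two moderately stabilised partners.

And how much should the step release? The forecaster reasoned that two new sigma bonds and two ring double bonds would replace the triple bond and the diazo linkage. It expected the oxazole ring to add stabilisation by conjugating with the new ring double bond. The forecaster concluded that the step should run downhill.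

We need energies on the board now. The level is ωB97M-V/def2-TZVP//B3LYP-D3(BJ)/def2-SVP in the gas phase, the energies are given in electronic energy and a barrier is counted from the separated molecules, unless something else is named. The calculation gives an 18.2 kcal/mol barrier in electronic energy above the separated molecules at ωB97M-V/def2-TZVP//B3LYP-D3(BJ)/def2-SVP in the gas phase. The blind forecast of 19.0 kcal/mol for the barrier in electronic energy above the separated molecules at ωB97M-V/def2-TZVP//B3LYP-D3(BJ)/def2-SVP in the gas phase lies 0.8 kcal/mol over the calculated value and counts as a hit.

How high is this same saddle point under other methods? One set of structures, the saddle point and the minima on both sides as optimised at B3LYP-D3(BJ)/def2-SVP, gives a barrier in electronic energy above the separated molecules in the gas phase of 14.8 kcal/mol at B3LYP-D3(BJ)/def2-SVP, 13.2 kcal/mol at B3LYP-D3(BJ)/6-31G(d), 16.2 kcal/mol at PBE0-D3(BJ)/def2-TZVP, 18.0 kcal/mol at ωB97X-D/def2-SVP and 18.2 kcal/mol at ωB97M-V/def2-TZVP.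

Let us take the shifts one at a time, keeping the geometry's own level as our reference. Going from B3LYP-D3(BJ)/def2-SVP to B3LYP-D3(BJ)/6-31G(d)//B3LYP-D3(BJ)/def2-SVP, in electronic energy in the gas phase, lowers the barrier, counted from the separated molecules, by 1.6 kcal/mol. Next on the board, going from B3LYP-D3(BJ)/def2-SVP to PBE0-D3(BJ)/def2-TZVP//B3LYP-D3(BJ)/def2-SVP, in electronic energy in the gas phase, raises the barrier, counted from the separated molecules, by 1.4 kcal/mol. Our last entry is this one: Going from B3LYP-D3(BJ)/def2-SVP to ωB97X-D/def2-SVP//B3LYP-D3(BJ)/def2-SVP, in electronic energy in the gas phase, raises the barrier, counted from the separated molecules, by 3.2 kcal/mol.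

That leaves the far side of the saddle point. The step ends with a reaction energy of -45.0 kcal/mol in electronic energy between the separate, relaxed molecules of the two sides at ωB97M-V/def2-TZVP//B3LYP-D3(BJ)/def2-SVP in the gas phase. The blind forecast of -37.0 kcal/mol for the reaction energy in electronic energy between the separate, relaxed molecules of the two sides at ωB97M-V/def2-TZVP//B3LYP-D3(BJ)/def2-SVP in the gas phase lies 8.0 kcal/mol over the calculated value. The path has a reaction energy of -38.2 kcal/mol in electronic energy between the minima at the two ends of the path at ωB97M-V/def2-TZVP//B3LYP-D3(BJ)/def2-SVP in the gas phase. The geometry's own level has a reaction energy of -31.6 kcal/mol in electronic energy between the minima at the two ends of the path at B3LYP-D3(BJ)/def2-SVP in the gas phase.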